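`C[NH:6][OH:4].O[C:2](O)=[O:1]`

Four bonds to hydrogen are at stake. H6-C2 forms and H4-O1 forms, while N6-H6 breaks and O4-H4 breaks. Two heavy-atom bonds answer to this: N6-O4 rises to a double bond, and C2-O1 drops to a single bond. So H6 and H4 both leave `C[NH:6][OH:4]`, which ends as `C[N:6]=[O:4]`. H6 lands on the carbon of `[O:1]=[C:2](O)O` and the former H4 on its oxygen O1, which gives `OC(O)O`.

At the saddle point the reacting atoms N6, H6, C2, O1, H4 and O4 form a ring of six atoms. That saddle point and the minima on both sides were optimised at B3LYP-D3(BJ)/def2-SVP in the gas phase. Every other level named here is a single point on those optimised structures.

Three questions are open. How high does the ring stand above the two separate molecules? How much energy lies between the two sides of the reaction? And how far apart are the answers from one level to the next?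

Begin at the level of the optimisation. Energies are given in electronic energy at B3LYP-D3(BJ)/def2-SVP in the gas phase, unless something else is named, and a barrier is counted from the separated molecules. For this passage of H6 and H4 the calculation yields a barrier of 49.3 kcal/mol in electronic energy above the separated molecules at B3LYP-D3(BJ)/def2-SVP in the gas phase. The step carries a 36.5 kcal/mol reaction energy in electronic energy between the separate, relaxed molecules of the two sides at B3LYP-D3(BJ)/def2-SVP in the gas phase.

Next comes a level with the basis set unchanged. What stands there for the two quantities? Single points on the saddle point and both minima come to a barrier of 53.4 kcal/mol in electronic energy above the separated molecules at B3LYP/def2-SVP//B3LYP-D3(BJ)/def2-SVP in the gas phase. For the two sides the figure is a 36.6 kcal/mol reaction energy in electronic energy between the separate, relaxed molecules of the two sides at B3LYP/def2-SVP//B3LYP-D3(BJ)/def2-SVP in the gas phase. Set against the level of the optimisation, going from B3LYP-D3(BJ)/def2-SVP to B3LYP/def2-SVP//B3LYP-D3(BJ)/def2-SVP, in electronic energy in the gas phase, raises the barrier, counted from the separated molecules, by 4.1 kcal/mol.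

The following level differs in its basis set as well as in its name. What does it give for the same step? Here the calculation arrives at a barrier of 60.5 kcal/mol in electronic energy above the separated molecules at M06-2X/def2-TZVP//B3LYP-D3(BJ)/def2-SVP in the gas phase. The two sides stand at a 34.6 kcal/mol reaction energy in electronic energy between the separate, relaxed molecules of the two sides at M06-2X/def2-TZVP//B3LYP-D3(BJ)/def2-SVP in the gas phase. Measured in the same way, going from B3LYP-D3(BJ)/def2-SVP to M06-2X/def2-TZVP//B3LYP-D3(BJ)/def2-SVP, in electronic energy in the gas phase, raises the barrier, counted from the separated molecules, by 11.2 kcal/mol.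

One level remains, and the same two quantities are asked of it. Its single points yield a barrier of 61.0 kcal/mol in electronic energy above the separated molecules at ωB97M-V/def2-TZVP//B3LYP-D3(BJ)/def2-SVP in the gas phase. For the two sides there is a 34.6 kcal/mol reaction energy in electronic energy between the separate, relaxed molecules of the two sides at ωB97M-V/def2-TZVP//B3LYP-D3(BJ)/def2-SVP in the gas phase. Against the level of the optimisation, going from B3LYP-D3(BJ)/def2-SVP to ωB97M-V/def2-TZVP//B3LYP-D3(BJ)/def2-SVP, in electronic energy in the gas phase, raises the barrier, counted from the separated molecules, by 11.8 kcal/mol.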